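`[H]/N=[C:2](/[C:4](C)=[N:3]/C)[N:8](N)N`

Two amino groups sit on N8, N8 sits on C2, C2 also carries an imine nitrogen with its hydrogen, its neighbour C4 carries a methyl group, and N3, double-bonded to C4, carries a second methyl group: `[H]/N=[C:2](/[C:4](C)=[N:3]/C)[N:8](N)N>>C[N:3]([C:4](C)=[C:2]=N)[N:8](N)N`. The steps of one class all share one pattern of changing bonds between the same elements; in this step a nitrogen-nitrogen bond forms, a carbon-nitrogen bond breaks, a carbon-carbon single bond becomes a double bond and a carbon-nitrogen double bond becomes a single bond; the members are steps that start from one molecule, taken from a public data set and computed anew. For the class it counts which bonds change and which of them share an atom, nothing else in the molecule; no member has more than 9 non-hydrogen atoms. The reactant `[H]/N=[C:2](/[C:4](C)=[N:3]/C)[N:8](N)N` is an open chain with two imine units, joined by the single bond C2-C4. N8 has three single bonds, one to carbon and two to nitrogen. N3 has a double bond to C4 and a single bond to its methyl group, and N8 and N3 are linked through C2 and C4. In this step N8-C2 breaks and N8-N3 forms, so N8 changes its partner from C2 to N3. C2-C4 rises to a double bond, and C4-N3 drops to a single bond. At the saddle point the reacting atoms N8, C2, C4 and N3 form a ring of four atoms. New in the product `C[C:4](=[C:2]=N)[N:3](C)[N:8](N)N` are the N8-N3 bond and the C2-C4 double bond. N3 now bears its methyl group, C4 and N8 through three single bonds, and N8 bears N3 and the two amino groups. C2 bears two double bonds, one to C4 and one to the imine nitrogen, and C4 bears its methyl group, N3 and the double bond to C2. One level throughout, B3LYP-D3(BJ)/def2-SVP, gas phase, geometries and harmonic frequencies included; in this class one molecule passes through the saddle point; each barrier is taken from the minimum at the reactant end of the path. At absolute zero the vibrations still hold energy, the zero-point energy; its change up to the saddle point corrects the electronic barrier. A correction of -2.6 kcal/mol leads from this step's barrier of 72.9 kcal/mol in electronic energy to 70.3 kcal/mol with zero-point energy. In the 56 steps counted for this class the median correction is -2.1 kcal/mol, four in five from -2.8 kcal/mol to -1.5 kcal/mol; this step's correction lies inside that range. For a further step of the class: its electronic barrier less 2.1 kcal/mol, margin 0.7 kcal/mol: enough in at least four of five counted steps. 72.9 kcal/mol less 2.1 kcal/mol leaves 70.8 kcal/mol; computed: 70.3 kcal/mol; the gap, 0.5 kcal/mol, lies inside the margin.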